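`c1(ccc(C(=O)c2ccc(=O)[n:5]([CH:1]3[CH2:3][CH2:4][CH2:7][CH2:2][CH2:6]3)c2)c(O)c1)OC`

Start with the saturated carbon ring C1-C3-C4-C7-C2-C6, the part that moves in this molecule: `c1(ccc(C(=O)c2ccc(=O)[n:5]([CH:1]3[CH2:3][CH2:4][CH2:7][CH2:2][CH2:6]3)c2)c(O)c1)OC`. The step is a cyclohexane ring moving out of its chair. Now trace the ring for yourself. C3 and C6 flank C1, and C7 lies across the ring from it. Which groups sit on this ring? There is just one: C1 carries N5, and every other ring carbon bears hydrogens alone. N5 belongs to a pyridone ring, and one neighbour of N5 in that ring is the carbonyl carbon. Farther round, a ketone bridges the pyridone to a benzene ring, which has a hydroxy group next to the bridge and a methoxy group opposite it. All of this lies outside the moving ring, attached through the bond from N5 to C1. The neural network potential OrbMol v2 produced the coordinates and energies. The drawing gives you connections and leaves the shape open, and you can now put your questions to the calculation. Where does N5 stand? N5 on C1 is axial in the starting chair. Does that tell you which chair lies lower? A chair with an axial group need not be the lower of the ring's two chairs. What shapes does the ring take at the ends of this step? A chair stands at the start and a boat-like form at the end. How strongly is the ring puckered along the way? The total pucker of the ring moves from 0.54 Å through 0.55 Å at the top of the barrier to 0.72 Å. Now you can turn to the energies. Counting starts at the starting form, in gas-phase electronic energy, except where stated. The path crosses a saddle point 7.8 kcal/mol above the start in electronic energy, and the same climb amounts to a barrier of 7.9 kcal/mol in free energy at 298 K, low modes after Grimme. One starting conformer stands behind the barrier. How does the step end? Counted from the start, the final form is 4.6 kcal/mol higher in electronic energy. The boat-like form then faces a barrier of 3.2 kcal/mol in electronic energy for the way back. The free energy of the step at 298 K comes to 4.4 kcal/mol. The potential was trained to match ωB97M-V/def2-TZVPD. Keep in mind that you have followed a single path from a single chair. Other ways out of this chair, and the other chair, were not computed.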